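The drawn structure `c12c(c([c:5]([n:1]([c:8]2[cH:10]cc(c1)Cl)-[c:7]1[c:6]([F:4])ccc[c:9]1[F:2])=[O:3])CCO)-c1c(Cl)cccc1` begins at a hydroxyl group, and a chain of two methylene carbons leads from it to a ring carbon of a quinolinone core. That ring carbon is bonded to C5 and to a neighbouring ring carbon, which carries a phenyl ring with a chlorine beside its point of attachment. Further round the core lies the fused benzene ring, which bears a chlorine of its own, holds H10 on the carbon beside C8, and joins the nitrogen N1 at C8. N1 closes the ring to C5 and carries a difluorophenyl ring through C7, and the bond N1-C7 is the moving part.

The neural network potential OrbMol v2 provided the geometries and energies.

The difluorophenyl ring turns about this bond against the quinolinone core.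

What happens here is a biaryl-type turn through the plane.

Next to the axis, C8 belongs to a fused ring, C5 bears a carbonyl oxygen, C6 bears a fluorine and C9 bears a fluorine. Going through the plane brings C8 past C9 and C5 past C6.

How far does the ring stand from the plane of the core at the start, and how far does it come round at the transition state? Which atoms come nearest each other as the two edges pass? Does the bond N1-C7 change along the way, and does the angle at C7 open? How much energy does the passage take, and does the end lie level with the start?

At the start the twist about N1-C7 is about 80°, at the transition state 4°, at the end about 80°. The torsion angle C8-N1-C7-C6 measures 180° at the saddle point. At the start N1-C7 is 1.42 Å, at the transition state 1.41 Å, at the end 1.42 Å. At the transition state, where C8 meets C9, H10···F2 is down to 2.36 Å. Where C5 passes C6, the nearest approach is O3···F4 at 2.44 Å. The angle N1-C7-C9 reads 124° at the saddle, against 121° at the start and 121° at the end.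

The measure is gas-phase electronic energy, from the first minimum, unless said otherwise.

The way over the saddle point carries a 30.8 kcal/mol barrier in electronic energy.

The barrier belongs to one initial conformer.

The same crossing is assigned 31.5 kcal/mol as the free energy of activation at 298 K (low modes after Grimme).

The potential approximates ωB97M-V/def2-TZVPD.

The end minus the start comes to 0.0 kcal/mol in electronic energy, and the two count as level. The free energy of the step at 298 K comes to 0.1 kcal/mol.

A turn in the opposite sense is equivalent in the drawing, as one ring is symmetric about the axis, and was not computed.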